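I begin with what the forecaster could see. It had the structures, the bonds that change, the level and the medium. It had no number of the calculation: no energy, no distance, no charge. I sit down in the same seat. Here is the step as drawn: `C/C(=[C-:5]\N)[N+:1](C)(C)[CH3:9]>>C/C(=[C:5](\N)[CH3:9])[N:1](C)C`.

I read the left side. N1 carries a formal plus charge and four carbon groups: C9, two further methyl groups and an alkene carbon. That alkene carbon also carries a methyl group, and its double bond runs to C5. C5 carries a formal minus charge and an amino group. So N1 and C5 stand one carbon apart. On the right, N1 is neutral and keeps two methyl groups, and C5 holds C9 beside its amino group. The new bond is C9-C5. The bond that is lost is C9-N1. The methyl group moves from nitrogen to carbon in the same step.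

Now the reasoning on the barrier. The forecaster reasoned that the amino group on C5 would leave the carbanion weakly stabilised. It reasoned that C5 would then be a strong nucleophile, and that this would lower the barrier somewhat. It judged methyl a poor migrating group for a concerted transfer. It thought the methyl carbon could not delocalise the partial radical or cationic character of the transition state. It argued that the bridging geometry would force poor overlap of both bonds with the pi system. It concluded that these costs would outweigh the help from C5, and that the driving force of a charge-separated zwitterion collapsing to a neutral enamine would not rescue the barrier.

Then the geometry. The forecaster pictured the methyl roughly midway between N1 and C5. It expected both partial bonds to be stretched well beyond normal lengths. It reasoned that the much more stable product would leave C9-C5 somewhat longer than C9-N1. It expected a central transition state.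

I turn to the calculation. The path runs in one stage. What follows is electronic energy at ωB97M-V/def2-TZVP on geometries from B3LYP-D3(BJ)/def2-SVP in the gas phase wherever nothing else is named, with each barrier counted from the minimum at the reactant end of the path. How high is the climb? The calculation gives a 37.5 kcal/mol barrier in electronic energy above the minimum at the reactant end of the path at ωB97M-V/def2-TZVP//B3LYP-D3(BJ)/def2-SVP in the gas phase. The blind forecast of 32.0 kcal/mol for the barrier in electronic energy above the minimum at the reactant end of the path at ωB97M-V/def2-TZVP//B3LYP-D3(BJ)/def2-SVP in the gas phase was 5.5 kcal/mol too low. The step as a whole carries a reaction energy in electronic energy between the minima at the two ends of the path at ωB97M-V/def2-TZVP//B3LYP-D3(BJ)/def2-SVP in the gas phase that comes to -64.8 kcal/mol.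

Next, the saddle point itself. It has a single imaginary frequency of 527i cm-1. Of the stretching of the two forming and breaking bonds in the imaginary mode, C9-N1 makes up 82%.

Now the distances, bond by bond. The new bond settles at a C9-C5 distance of 1.50 Å at the product end of the path. The optimised saddle point has a C9-C5 distance of 2.34 Å at the transition state. The forecast of 2.15 Å for C9-C5 was 0.19 Å too short. The bond that breaks starts from a C9-N1 distance of 1.49 Å at the reactant end of the path. The saddle-point geometry holds a C9-N1 distance of 2.01 Å at the transition state. The forecast of 2.05 Å for C9-N1 was 0.04 Å too long, which counts as a hit.

The charges are IAO charges and the bond orders are of Wiberg's kind, in the IAO basis, at B3LYP-D3(BJ)/def2-SVP. I take the three reacting atoms in turn. On C5 I find a charge of -0.32 e on C5 at the reactant end of the path, then a charge of -0.15 e on C5 at the transition state. C9 has a charge of -0.29 e on C9 at the reactant end of the path, then a charge of -0.30 e on C9 at the transition state. N1 has a charge of 0.07 e on N1 at the reactant end of the path, then a charge of -0.04 e on N1 at the transition state.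

How far have the two bonds come? The saddle point shows a C9-C5 bond order of 0.45 and a C9-N1 bond order of 0.46. C9-C5 stands at 41% of its change in bond order, and C9-N1 stands at 52% of its change in bond order. On average the two forming and breaking bonds stand at 46% of their change in bond order. The blind forecast that the transition state would be central holds: this is a central transition state.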